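What could a forecaster see here, and what stayed hidden? The structures lay open and the bonds that change were given, along with the level and the medium, while every number of the calculation stayed out of sight. The step as drawn is `C[S:4]CC1OCCO1.C[CH:5](C)[Br:3]>>C[S@+:4](CC1OCCO1)[CH:5](C)C.[Br-:3]`. As drawn, from left to right, this step is a bimolecular alkylation of a sulfide by an alkyl halide to a sulfonium salt. Partner A is `C[S:4]CC1OCCO1`, which bears S4, and partner B is `C[CH:5](C)[Br:3]`, which bears Br3 and C5. Partner A holds a five-membered ring with two oxygen atoms. A methylene group links that ring to S4, and a methyl group is the other substituent on S4. C5 bears two methyl groups and Br3. S4-C5 forms in this step, and C5-Br3 breaks. Br3 leaves as bromide, and S4 ends with a positive formal charge.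

What has to be known? Three things: the height of the barrier, the two distances at the transition state, and where that transition state lies on the path. The forecaster reasoned that a neutral sulfur would lack the driving force of an anionic attacker. It reasoned that the two ring oxygens should make S4 a somewhat weaker nucleophile. It thought that the two methyl groups on C5 would obstruct the backside approach and raise the barrier. Bromide was expected to be a good leaving group that would keep the barrier down. From these effects the forecaster inferred a single figure for the barrier above the encounter complex. The forecaster expected S4-C5 to remain stretched well beyond its product length at the transition state. It expected C5-Br3 to reach about the same distance. The forecaster inferred from that near-symmetry that the transition state should be central.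

Is there a saddle point at all, and what sort of path runs through it? The calculation locates one with a single imaginary frequency of 290i cm-1, and along the path the bonds change in one stage. How long is the new bond once it is complete? The product has an S4-C5 distance of 1.87 Å at the product end of the path. The saddle point itself has an S4-C5 distance of 2.68 Å at the transition state. The forecast of 2.45 Å for S4-C5 is 0.23 Å shorter than the calculated value. What of the bond that is lost? The starting complex has a C5-Br3 distance of 2.03 Å at the reactant end of the path, and the saddle point has a C5-Br3 distance of 2.71 Å at the transition state. The forecast of 2.45 Å for C5-Br3 is 0.26 Å shorter than the calculated value. Are the three atoms in line? They make an angle S4-C5-Br3 of 150° at the transition state.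

Distances alone leave open how far each bond has come, so a measure of bonding is needed. The bond orders are of Wiberg's kind, in the IAO basis and the charges are IAO charges, at B3LYP-D3(BJ)/ma-def2-SVP (with p functions on hydrogen). The saddle point has S4-C5 with a bond order of 0.28 at the transition state and C5-Br3 with a bond order of 0.35. S4-C5 has made 31% of its change in bond order, and C5-Br3 has made 62% of its change in bond order. The two forming and breaking bonds have made 47% of their change in bond order on average, with a synchronicity of 0.66 at the transition state. Turning to the position of the saddle point on the path, the blind forecast that the transition state would be central holds: the saddle point is central. At the transition state, S4-C5 is less advanced than C5-Br3.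

Where has the charge gone by this point? The path pairs Br3 with a charge of -0.19 e at the reactant end of the path with Br3 with a charge of -0.72 e at the transition state. On the other side stand S4 with a charge of 0.04 e at the reactant end of the path and S4 with a charge of 0.20 e at the transition state. Partner A has given up 0.23 e of charge at the transition state, and partner B has taken up 0.23 e of charge at the transition state. Which orbital pair lies closer? The gap from the HOMO of partner B to the LUMO of partner A at B3LYP-D3(BJ)/ma-def2-SVP (with p functions on hydrogen), 8.0 eV, is larger than the gap from the HOMO of partner A to the LUMO of partner B at B3LYP-D3(BJ)/ma-def2-SVP (with p functions on hydrogen), 5.7 eV.

Energies need a convention before they mean anything. The level is ωB97M-V/def2-TZVP//B3LYP-D3(BJ)/ma-def2-SVP (with p functions on hydrogen) in a conductor-like polarizable continuum model of acetonitrile and the energies are given in free energy (low modes after Grimme, 1 atm), unless something else is named; a barrier is counted from the complex of the two partners; the geometries were optimised in that medium too. Which partner pays for reaching the saddle point? The electronic distortion energy of partner B at B3LYP-D3(BJ)/ma-def2-SVP (with p functions on hydrogen) in a conductor-like polarizable continuum model of acetonitrile, 21.4 kcal/mol, is larger than that of partner A, 0.3 kcal/mol. And the step as a whole? Between its two ends lies a -5.8 kcal/mol reaction energy in free energy (low modes after Grimme, 1 atm) between the minima at the two ends of the path at ωB97M-V/def2-TZVP//B3LYP-D3(BJ)/ma-def2-SVP (with p functions on hydrogen) in a conductor-like polarizable continuum model of acetonitrile.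

That leaves the height of the barrier itself, and the question of how much it depends on the functional. Keeping the structures of the saddle point and of the minima on both sides as B3LYP-D3(BJ)/ma-def2-SVP (with p functions on hydrogen) gave them, the barrier in free energy (low modes after Grimme, 1 atm) above the complex of the two partners in a conductor-like polarizable continuum model of acetonitrile is 15.5 kcal/mol at B3LYP-D3(BJ)/ma-def2-SVP (with p functions on hydrogen), 15.9 kcal/mol at B3LYP-D3(BJ)/def2-TZVP, 21.8 kcal/mol at M06-2X/def2-TZVP, 22.2 kcal/mol at ωB97X-D/def2-TZVP and 21.7 kcal/mol at ωB97M-V/def2-TZVP. The blind forecast of 24.0 kcal/mol for the barrier in free energy (low modes after Grimme, 1 atm) above the complex of the two partners at ωB97M-V/def2-TZVP//B3LYP-D3(BJ)/ma-def2-SVP (with p functions on hydrogen) in a conductor-like polarizable continuum model of acetonitrile lies 2.3 kcal/mol over the calculated value.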